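I start from the drawing. The first molecule is `[BH3-:7][NH3+:6]`: B7 carries a formal negative charge and holds H7, N6 carries a formal positive charge and holds H6, and B7 is bonded to N6. The second is `[O:3]=[CH:4]CC(F)F`. Its aldehyde carbon C4 is double-bonded to O3 and bears one hydrogen. A methylene group links C4 to the difluoromethyl group.

What must happen? H7-C4 forms and B7-H7 breaks. H6-O3 forms and H6-N6 breaks. C4-O3 drops to a single bond. The products are `BN` and the alcohol `OCCC(F)F`.

Now the expectation from the structures alone. The forecaster pictured both hydrogens moving in a single cyclic arrangement, and it reasoned that the two transfers should reinforce each other. The forecaster thought the difluoromethyl group would make C4 more open to the hydrogen coming from boron. It reasoned that an aldehyde should react more readily than a ketone. For the reaction energy, the forecaster argued that turning the carbonyl group into an alcohol should release energy, and it thought that the change on the boron-nitrogen side would take part of that back.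

I need a convention before any energy: the level is ωB97M-V/def2-TZVP//B3LYP-D3(BJ)/def2-SVP in the gas phase and the energies are given in electronic energy, unless something else is named; a barrier is counted from the separated molecules. I commit to the bare climb, and the saddle point stands at a barrier of 2.9 kcal/mol in electronic energy above the separated molecules at ωB97M-V/def2-TZVP//B3LYP-D3(BJ)/def2-SVP in the gas phase. On the height of that climb, the blind forecast of 22.0 kcal/mol for the barrier in electronic energy above the separated molecules at ωB97M-V/def2-TZVP//B3LYP-D3(BJ)/def2-SVP in the gas phase lies 19.1 kcal/mol over the calculated value. The blind forecast of -16.0 kcal/mol for the reaction energy in electronic energy between the separate, relaxed molecules of the two sides at ωB97M-V/def2-TZVP//B3LYP-D3(BJ)/def2-SVP in the gas phase lies 9.7 kcal/mol over the calculated value.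

Next I change the kind of energy, one at a time. Zero-point energy is the vibrational energy that a molecule keeps even in its lowest state. With it included, going from electronic energy to electronic energy with zero-point energy at B3LYP-D3(BJ)/def2-SVP in the gas phase moves the barrier, counted from the separated molecules, by 0.1 kcal/mol, which counts as about the same. For the enthalpy, going from electronic energy to enthalpy at B3LYP-D3(BJ)/def2-SVP in the gas phase moves the barrier, counted from the separated molecules, by 1.0 kcal/mol, which counts as about the same. Then the free energy: going from electronic energy to free energy (harmonic, 1 atm) at B3LYP-D3(BJ)/def2-SVP in the gas phase raises the barrier, counted from the separated molecules, by 11.0 kcal/mol. With the low modes handled the other way I get a barrier of 14.6 kcal/mol in free energy (low modes after Grimme, 1 atm) above the separated molecules at ωB97M-V/def2-TZVP//B3LYP-D3(BJ)/def2-SVP in the gas phase. Changing the standard state as well leaves a barrier of 12.7 kcal/mol in free energy (low modes after Grimme, 1 M) above the separated molecules at ωB97M-V/def2-TZVP//B3LYP-D3(BJ)/def2-SVP in the gas phase.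

Now I keep the geometries and swap the level. Side by side, with the saddle point and the minima on both sides kept as optimised at B3LYP-D3(BJ)/def2-SVP, the barrier in electronic energy above the separated molecules in the gas phase comes to -2.5 kcal/mol at B3LYP-D3(BJ)/def2-SVP, -3.2 kcal/mol at PBE0-D3(BJ)/def2-TZVP, 0.9 kcal/mol at ωB97X-D/6-311+G(d,p), 1.9 kcal/mol at ωB97X-D/def2-TZVP and 2.9 kcal/mol at ωB97M-V/def2-TZVP. Against the geometry's own level, going from B3LYP-D3(BJ)/def2-SVP to PBE0-D3(BJ)/def2-TZVP//B3LYP-D3(BJ)/def2-SVP, in electronic energy in the gas phase, moves the barrier, counted from the separated molecules, by 0.7 kcal/mol, which counts as about the same. One step on, going from B3LYP-D3(BJ)/def2-SVP to ωB97X-D/6-311+G(d,p)//B3LYP-D3(BJ)/def2-SVP, in electronic energy in the gas phase, raises the barrier, counted from the separated molecules, by 3.5 kcal/mol. And finally, going from B3LYP-D3(BJ)/def2-SVP to ωB97X-D/def2-TZVP//B3LYP-D3(BJ)/def2-SVP, in electronic energy in the gas phase, raises the barrier, counted from the separated molecules, by 4.4 kcal/mol.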